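One molecule, `CC[C:4]#[N+:3][CH2-:6]`, carries an ethyl group on C4; C4 and N3 are joined by a triple bond, N3 bears a formal positive charge, and the methylene end C6 bears a formal negative charge. The other molecule, `CO[C@@H](C)[CH:5]=[O:9]`, is an aldehyde whose carbonyl carbon C5 is attached to a stereocentre carrying a methoxy group and a methyl group. The product side is the single molecule `CC[C:4]1=[N:3][CH2:6][O:9][C@@H:5]1[C@H](C)OC`. As drawn, from left to right, this step is a 1,3-dipolar cycloaddition of a nitrile ylide to a carbonyl group. The ylide offers the three-atom unit C4, N3, C6, and its two ends are the atoms that take up new bonds; their partners are the two atoms of the carbonyl group. C4-C5 forms between the ethyl-bearing carbon and the carbonyl carbon. C6-O9 forms between the methylene end and the carbonyl oxygen. Two bonds form, and none of the drawn bonds breaks outright. C5-O9 drops to a single bond. The triple bond of the ylide is gone, and a carbon-nitrogen double bond stands in its place. The product has a five-membered ring holding one nitrogen and one oxygen, and it bears no formal charges. C5, a carbonyl carbon on the left, is a stereocentre on the right, drawn with a defined configuration. The class is one in which two molecules become one; everything here is at B3LYP-D3(BJ)/def2-SVP in the gas phase, the geometries and harmonic frequencies too; the two reaction energies told here are taken between the separate, relaxed molecules of the two sides, as the product side's energy less the reactant side's; free energies are for ideal gases at 298.15 K, each species at 1 atm. The correction of this step is +19.9 kcal/mol: its reaction energy is -60.4 kcal/mol in electronic energy and -40.5 kcal/mol in free energy. The entropy term alone comes to +15.3 kcal/mol: the product is one molecule where two moved and turned freely, and that motion is now vibration; zero-point energy and thermal enthalpy make up the other +4.6 kcal/mol of the correction. Across all classes, over 22,021 computed steps in which two molecules become one (none larger than 28 non-hydrogen atoms), the median correction is +18.1 kcal/mol, four in five from +16.1 kcal/mol to +19.7 kcal/mol; a step of an unknown class can go by this: add 18.1 kcal/mol to its electronic reaction energy, give or take 2.0 kcal/mol. That margin comes from the classes counted, most of them cycloadditions, and does not hold for every class: many steps that join two molecules add only about 15 kcal/mol. Set apart as this class, 51 counted steps show a median correction of +19.9 kcal/mol, with +18.4 kcal/mol to +20.6 kcal/mol for four in five; this step lies inside that range. The reaction energy in free energy of a further step of this class is estimated by its electronic reaction energy plus 19.9 kcal/mol, the margin being 1.5 kcal/mol, that range's farthest reach from its median; it is the correction's spread that the margin measures: how accurate the reaction energy is at this level is another matter. This step by the coarser rule: -42.3 kcal/mol, against -40.5 kcal/mol from the calculation, a gap of 1.8 kcal/mol, inside that rule's margin of 2.0 kcal/mol. With the class's median, -60.4 kcal/mol plus 19.9 kcal/mol, the estimate for this step, -40.5 kcal/mol, meets the computed value to the tenth; of the two the class's rule lands nearer.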